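`C[C@H:4]1[O:5][C:9](=O)[CH2:6][CH:7]=[C:2]1Br`

A methyl group and a hydrogen sit on C4, and a bromine atom sits on C2, the neighbouring ring carbon. C4 also carries O5, and it is the stereogenic centre of the molecule as drawn. C2 is doubly bonded to C7, which bears one hydrogen. C7 is joined to the methylene carbon C6, and C6 to C9, the carbonyl carbon of an ester group whose single-bonded oxygen is O5. The reactant, `C[C@H]1OC(=O)CC=C1Br`, is a cyclic ester with a six-membered ring of five carbon atoms and one oxygen atom. Labelled, the same structure is `C[C@H:4]1[O:5][C:9](=O)[CH2:6][CH:7]=[C:2]1Br`, and the whole change is `C[C@H:4]1[O:5][C:9](=O)[CH2:6][CH:7]=[C:2]1Br>>C/[CH:4]=[C:2](/Br)[CH:7]=[CH2:6].O=[C:9]=[O:5]`.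

The ring opens at two places: C6-C9 breaks and C4-O5 breaks. In the same step, C6-C7 rises to a double bond, C2-C4 rises to a double bond, O5-C9 rises to a double bond, and C7-C2 drops to a single bond.

The products are two molecules. C9 leaves with O5 and its carbonyl oxygen as carbon dioxide, `O=C=O`. The four carbons C6, C7, C2 and C4 remain as a chain, the diene `C=C/C(Br)=C\C`, labelled `C/[CH:4]=[C:2](/Br)[CH:7]=[CH2:6]`. In this diene C6 is the methylene end, and C7 keeps its one hydrogen; no group other than hydrogen sits on either of them. The bromine atom stays on C2, now an inner diene carbon joined to C7 and C4. The methyl group stays on C4, now the other end of the diene, where it shares the carbon with one hydrogen. C4 is a double-bond carbon in the product, and the stereogenic centre of the reactant is gone.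

53 reactions that we have computed ourselves make up a card of this reaction's class: each, as drawn, a retro-hetero-Diels-Alder loss of carbon dioxide from a 3,6-dihydro-2-pyranone to a diene, each with a path that joins its two ends; all of them are computed here along the path that forms the new stereogenic double bond in the (E) form, and start from a 3,6-dihydro-2-pyranone with groups at position 6 and on the double bond. At ωB97M-V/def2-TZVP//B3LYP-D3(BJ)/def2-SVP in the gas phase, all energies are electronic; a barrier counts from the minimum at the reactant end of the path. The card's barriers have a median of 40.6 kcal/mol; eight of ten lie between 36.3 kcal/mol and 50.2 kcal/mol. With each member left out in turn, the median of the others misses its barrier by 4.9 kcal/mol on the mean and comes within two kcal/mol for 21% of them. This reaction's own estimate, made without it, is 40.5 kcal/mol. The barrier from the calculation itself is 51.5 kcal/mol. That lies over the upper end of the span of the card's middle eight tenths. The estimate is 11.0 kcal/mol too low; this miss is larger than the card's mean error, 4.9 kcal/mol. At the saddle point, for C6-C9 the card's middle eight tenths run from 1.69 Å to 1.81 Å, the card's estimate is 1.74 Å, the calculated length 1.80 Å; for C4-O5 the card's middle eight tenths run from 2.20 Å to 2.26 Å, the card's estimate is 2.24 Å, the calculated length 2.20 Å. As judged by how far its bonds have changed, the saddle point is central.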